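Groups at the reacting atoms, straight off the drawing: `Cl[C:4]([CH:8]=[C:2]=[O:5])=[O:3].C[C:6](c1c(F)c(F)c(F)c(F)c1F)=[O:9]>>C[C@:6]1(c2c(F)c(F)c(F)c(F)c2F)[O:3][C:4](Cl)=[CH:8][C:2](=[O:5])[O:9]1`. The step drawn here, read from left to right, is a [4+2] cycloaddition of an alpha-oxoketene with a carbonyl compound to a 1,3-dioxin-4-one.

The alpha-oxoketene, `[O:5]=[C:2]=[CH:8][C:4](=[O:3])Cl`, is a three-carbon chain. At one end sits C2, the ketene carbon, with double bonds to O5 and to C8. C8, in the middle, carries one hydrogen. At the other end C4 is an acid chloride carbon, bearing chlorine and a double bond to O3. So the reacting stretch of this molecule runs O3, C4, C8, C2, four atoms in a row, with O5 as a terminal oxygen on C2, outside that stretch. The carbonyl partner, `C[C:6](=[O:9])c1c(F)c(F)c(F)c(F)c1F`, is a ketone: C6 carries a methyl group and a pentafluorophenyl ring, and its double bond goes to O9. The five other ring carbons of that aryl group each carry fluorine.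

The two ketone atoms C6 and O9 add across the ends of the stretch. Two bonds form: O3-C6 and C2-O9. The double bonds shift along the chain: O3-C4 drops to a single bond, C4-C8 rises to a double bond, and C8-C2 drops to a single bond. In the ketone, C6-O9 drops to a single bond.

New in the product, `C[C@@:6]1(c2c(F)c(F)c(F)c(F)c2F)[O:9][C:2](=[O:5])[CH:8]=[C:4](Cl)[O:3]1`, is a six-membered ring of C6, O3, C4, C8, C2 and O9. C6 now bears two ring oxygens beside its methyl and pentafluorophenyl groups, and it is drawn with a defined configuration. C4 keeps its chlorine, C8 keeps its hydrogen, and C2 bears O9 and its carbonyl oxygen O5.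

On geometries from B3LYP-D3(BJ)/def2-SVP throughout: electronic energies in the gas phase, with barriers from the complex of the two partners. From the separated molecules this step's barrier at B3LYP-D3(BJ)/def2-SVP reads 0.0 kcal/mol; they first bind to a complex 11.3 kcal/mol below them, and from that complex the barriers here are counted. The depth of the complex is no sharp number here: in a double-zeta basis close partners borrow each other's basis functions, and that lowers both the complex and the transition state by a few kcal/mol against the separated molecules. This step's barrier is 11.3 kcal/mol at B3LYP-D3(BJ)/def2-SVP and 13.1 kcal/mol at ωB97M-V/def2-TZVP: it moves by +1.8 kcal/mol. For that change the class's median is +3.2 kcal/mol over 248 steps computed alike; eight of ten lie between +2.1 kcal/mol and +3.8 kcal/mol; this step lies under the lower end of that span. The barrier at B3LYP-D3(BJ)/def2-SVP with the class's median added came within 1.1 kcal/mol of the barrier at ωB97M-V/def2-TZVP in eight of ten or more of these steps: allow for as much on a next step of the class. For this step the sum is 14.5 kcal/mol and the barrier at ωB97M-V/def2-TZVP 13.1 kcal/mol: 1.4 kcal/mol apart, outside the allowance; with nothing added the two barriers lie 1.8 kcal/mol apart; this step is one of the 248 steps counted.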